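The groups on and next to the reacting atoms can be read off the step as drawn: `C/[N+:2]([O-:5])=[CH:7]/c1ccccc1Cl.FC(F)(F)[C:6]#[CH:3]>>C[N:2]1[O:5][CH:3]=[C:6](C(F)(F)F)[C@H:7]1c1ccccc1Cl`. The step drawn here, read from left to right, is a 1,3-dipolar cycloaddition of a nitrone to an alkyne.

In the nitrone, N2 bears a methyl group and a formal positive charge, and it is joined to O5 and, by a double bond, to C7. O5 is bound to N2 alone and bears the formal negative charge. C7 bears one hydrogen and a phenyl ring, and that ring has a chlorine on the carbon adjacent to its point of attachment. The alkyne is a chain of three carbons. C3 is its terminal carbon and bears one hydrogen, while C6 bears the trifluoromethyl group, whose three fluorines all sit on the carbon attached to C6. The two ends of the triple bond between C3 and C6 therefore carry different substituents.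

The drawing joins the partners in one definite sense. Two bonds form: C7-C6, which links the aryl-bearing carbon of the nitrone to the carbon with the trifluoromethyl group, and O5-C3, which links the oxygen to the carbon with the hydrogen. C7-N2 drops to a single bond, and C6-C3 drops to a double bond. The product is a neutral five-membered ring of N2, O5, C3, C6 and C7, in which the formal charges of the nitrone no longer appear. C7 is now a stereocentre, drawn with one configuration.

Barriers from the separated molecules, in electronic energy, in the gas phase, on geometries optimised at B3LYP-D3(BJ)/def2-SVP. 4.8 kcal/mol at B3LYP-D3(BJ)/def2-SVP, 10.6 kcal/mol at B3LYP-D3(BJ)/def2-TZVP: this step's barrier moves by +5.8 kcal/mol between the two. Among the 194 steps of its class computed alike the median move is +4.6 kcal/mol; between +3.8 kcal/mol and +5.4 kcal/mol lie eight of ten: this step lies over the upper end of that span. For a next step of this class computed alike: add the class's median to the barrier at B3LYP-D3(BJ)/def2-SVP and allow for 0.8 kcal/mol: in eight of ten or more of these steps the sum lay that near the barrier at B3LYP-D3(BJ)/def2-TZVP. For this step the sum is 9.4 kcal/mol and the barrier at B3LYP-D3(BJ)/def2-TZVP 10.6 kcal/mol: 1.2 kcal/mol apart, outside the allowance; taken as it is, the barrier at B3LYP-D3(BJ)/def2-SVP misses that at B3LYP-D3(BJ)/def2-TZVP by 5.8 kcal/mol; this step is one of the 194 steps counted.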